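`N#CC[C:3]#[N+:2][S-:6].N#CC[N:4]=[CH2:1]>>N#CC[C:3]1=[N:2][S:6][CH2:1][N:4]1CC#N`

`[CH:3]#[N+:2][S-:6].N#CC[N:4]=[CH2:1]>>N#CC[N:4]1[CH:3]=[N:2][S:6][CH2:1]1`

The pair shown is made of two reactions of a single class: from left to right as drawn, a 1,3-dipolar cycloaddition of a nitrile sulfide to an imine each time.

Both reactions share one partner on the left-hand side, the imine `[CH2:1]=[N:4]CC#N`, with a double bond N4-C1 and a cyanomethyl group on N4. The other partner in each case is a nitrile sulfide, a chain of the three atoms C3, N2 and S6, with a triple bond C3-N2, a positive formal charge on N2 and a negative formal charge on S6. In the cyanomethyl member this is `N#CC[C:3]#[N+:2][S-:6]`, in the hydrogen member `[CH:3]#[N+:2][S-:6]`. The right-hand side of each reaction is a single molecule with a five-membered ring of C3, N2, S6, C1 and N4: `N#CC[C:3]1=[N:2][S:6][CH2:1][N:4]1CC#N` in the cyanomethyl member, `N#CC[N:4]1[CH:3]=[N:2][S:6][CH2:1]1` in the hydrogen member. That ring holds two bonds absent from the left-hand side, C3-N4 and S6-C1. No bond is lost outright: C3-N2 is a double bond on the right-hand side, N4-C1 drops to a single bond, and the formal charges on N2 and S6 are gone. The one group changed is the substituent on C3: a cyanomethyl group in the cyanomethyl member, a hydrogen atom in the hydrogen member. On each side that group sits directly on C3, an atom whose bonds change.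

One definition serves both members: right-hand side less left-hand side, taken between the separate, relaxed molecules of the two sides; the four numbers rest on the structures optimised at B3LYP-D3(BJ)/def2-SVP, on which the harmonic frequencies are computed at the same level; only the kind of energy changes; level and medium stay B3LYP-D3(BJ)/def2-SVP and the gas phase; lower means further towards the negative; at 1.0 kcal/mol or less apart, two reaction energies are too close to call; the conditions behind a free energy are an ideal gas at 1 atm for each molecule, and 298.15 K; both reactions join two molecules into one; the entropy lost with the free motion of two molecules enters only the free energy, with a plus sign. The cyanomethyl member has a reaction energy of -50.3 kcal/mol in electronic energy, the hydrogen member one of -46.4 kcal/mol; the cyanomethyl member's reaction energy is the lower of the two, by 3.9 kcal/mol. Taken in free energy, the reaction energy is -32.4 kcal/mol in the cyanomethyl member's case and -30.3 kcal/mol in the hydrogen member's: the cyanomethyl member is lower in reaction energy by 2.1 kcal/mol. The hydrogen member's reaction energy less the cyanomethyl member's equals the energy of an exchange on paper, in which the hydrogen member's reaction runs forwards and the cyanomethyl member's backwards. As the kind of energy changes, the cyanomethyl member's reaction energy shifts by +17.9 kcal/mol, the hydrogen member's by +16.1 kcal/mol: the difference goes from +3.9 kcal/mol to +2.1 kcal/mol, a change of 1.8 kcal/mol. For this class the count runs over 67 pairs, which draw on 56 reactions: the median shift of a reaction energy is 17.4 kcal/mol in size, the median change of a difference 0.6 kcal/mol; eight in ten differences change by 2.0 kcal/mol or less; 51 pairs can be ranked in electronic energy, and in free energy the ranking is unchanged in 47, reversed in none and lost, as too close, in 4; this pair is part of that count. For a pair of the class that was not counted, estimate the difference in free energy by the one in electronic energy; eight times out of ten the two lie within 2.0 kcal/mol; the ranking is kept in 47 of 51 ranked pairs; one reaction energy alone shifts by 17.4 kcal/mol in the median, at least double the 0.6 kcal/mol of a difference; the accuracy of the harmonic treatment is not what these counts test. For this pair the rule is off by 1.8 kcal/mol, a miss within the 2.0 kcal/mol that covers eight pairs in ten; the cyanomethyl member stays the lower member, in electronic energy and in free energy.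

How often such an estimate holds was counted on some computed cases of the class; for further cases it may hold less often.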